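The forecaster had the two structures, the bonds that change, the level and the medium; it had no energy, no length and no orbital from the calculation. The reaction as drawn is `c1ccc([C:7]#[N+:8][CH2-:1])cc1.c1ccc([C:5]#[CH:2])nc1>>c1ccc([C:7]2=[N:8][CH2:1][C:5](c3ccccn3)=[CH:2]2)cc1`. The step drawn here, read from left to right, is a 1,3-dipolar cycloaddition of a nitrile ylide to an alkyne. Partner A is `[CH2-:1][N+:8]#[C:7]c1ccccc1`, which bears C1, C7 and N8, and partner B is `[CH:2]#[C:5]c1ccccn1`, which bears C2 and C5.

Read the drawing from left to right. In partner A the methylene end C1 sits on N8, and N8 is joined to C7, which carries the phenyl ring. In partner B the triple bond runs from C2, the end carbon with its hydrogen, to C5, which carries the pyridine ring at the carbon next to the ring nitrogen. Two bonds form, C7-C2 and C1-C5. The product has a new five-membered ring holding one nitrogen, and the phenyl and pyridine rings stay on it as substituents. In the product C2-C5 is drawn as a double bond, and C7-N8 has also dropped from a triple to a double bond.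

From these structures the forecaster reasoned that partner A would have a high-lying filled orbital. It expected that orbital to give electrons into the empty orbital of the triple bond. It reasoned that the pyridine ring would make the alkyne a reasonable electrophile, so the gap should be small and the barrier should be low. The forecaster reasoned that joining C7 to C2 would let negative charge gather on C5, where the pyridine ring should help to carry it. The forecaster expected C7-C2 to be the shorter of the two at the transition state, and it expected C1-C5 to stay longer. The forecaster concluded that the reaction should release a great deal of energy, since two sigma bonds would form at the expense of weak pi bonds. It expected an early transition state, with both forming bonds still long.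

Now to the calculation. Unless something else is named, an energy here is an electronic energy at ωB97M-V/def2-TZVP on geometries from B3LYP-D3(BJ)/def2-SVP in the gas phase and a barrier is counted from the separated molecules. The frontier orbitals are the place to begin, with the HOMO of partner A at -5.4 eV at B3LYP-D3(BJ)/def2-SVP and the LUMO of partner B at -1.5 eV at B3LYP-D3(BJ)/def2-SVP. The other pair of orbitals consists of the HOMO of partner B at -6.9 eV at B3LYP-D3(BJ)/def2-SVP and the LUMO of partner A at -1.6 eV at B3LYP-D3(BJ)/def2-SVP. Between the partners, the gap from the HOMO of partner B to the LUMO of partner A at B3LYP-D3(BJ)/def2-SVP, 5.3 eV, is larger than the gap from the HOMO of partner A to the LUMO of partner B at B3LYP-D3(BJ)/def2-SVP, 4.0 eV. Across the whole step the calculation arrives at a reaction energy of -100.2 kcal/mol at ωB97M-V/def2-TZVP//B3LYP-D3(BJ)/def2-SVP in the gas phase, in electronic energy, between the separate, relaxed molecules of the two sides.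

Reaching the transition state costs each partner energy. The electronic distortion energy of partner B at B3LYP-D3(BJ)/def2-SVP in the gas phase, 5.1 kcal/mol, is smaller than that of partner A, 7.8 kcal/mol. Against that stands an electronic interaction energy of -10.9 kcal/mol between the two distorted partners at the transition state at B3LYP-D3(BJ)/def2-SVP in the gas phase. One figure for the climb is a barrier of 2.1 kcal/mol at B3LYP-D3(BJ)/def2-SVP in the gas phase, in electronic energy, above the separated molecules. The second figure for the climb is a barrier of 6.1 kcal/mol at ωB97M-V/def2-TZVP//B3LYP-D3(BJ)/def2-SVP in the gas phase, in electronic energy, above the separated molecules. The blind forecast of 10.0 kcal/mol for the barrier in electronic energy above the separated molecules at ωB97M-V/def2-TZVP//B3LYP-D3(BJ)/def2-SVP in the gas phase proved 3.9 kcal/mol too high.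

Now the geometry. The saddle point has a single imaginary frequency of 263i cm-1. Along the path the bonds change in one stage. The finished ring has a C7-C2 distance of 1.48 Å at the product end of the path and a C1-C5 distance of 1.50 Å. On the phenyl side the optimised saddle point has a C7-C2 distance of 2.35 Å at the transition state. The forecast of 2.20 Å for C7-C2 proved 0.15 Å too short, which counts as a hit. On the pyridine side the same structure has a C1-C5 distance of 2.65 Å. The forecast of 2.70 Å for C1-C5 proved 0.05 Å too long, which counts as a hit.

By bond order is meant the Wiberg bond order in the IAO basis, at B3LYP-D3(BJ)/def2-SVP. The two forming bonds show C7-C2 with a bond order of 0.24 at the transition state and C1-C5 with a bond order of 0.14. Within the partners the structure has C2-C5 with a bond order of 2.59 and C1-N8 with a bond order of 1.53. Measured against the whole path, C7-C2 stands at 21% of its change in bond order, and C1-C5 stands at 13% of its change in bond order. The two forming bonds have made 17% of their change in bond order on average. The blind forecast that the transition state would be early holds: the saddle point is early.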